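`CO[c:8]1o[cH:4][cH:9][cH:1]1.CC(=O)OC[CH:7]=[O:5]`

On the furan ring of `CO[c:8]1[cH:1][cH:9][cH:4]o1` a methoxy group sits on C8, one of the two carbons bonded to the ring oxygen; the other such carbon, C4, carries a hydrogen. C9 and C1 complete the ring, each with its own hydrogen. The partner in every member is an aldehyde, with C7 doubly bonded to O5 and bearing one hydrogen and one further group. As drawn for the acetoxymethyl member, the reaction is `CO[c:8]1o[cH:4][cH:9][cH:1]1.CC(=O)OC[CH:7]=[O:5]>>CO[C@:8]12O[C@H:4]([CH:9]=[CH:1]1)[C@@H:7](COC(C)=O)[O:5]2`, and the product is `CO[C@@]12C=C[C@@H](O1)[C@@H](COC(C)=O)O2`.

Two bonds form: C4-C7 and C8-O5. The ring oxygen keeps both of its bonds and ends up as a bridge between C4 and C8. C7-O5 drops to a single bond. C4-C9 and C1-C8 each drop to a single bond, and C9-C1 rises to a double bond. At the transition state of each member the reacting atoms form a ring of six atoms.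

Only the group on C7 changes, and in every member it stands directly on a reacting atom. In the acetoxymethyl member, `CC(=O)OC[CH:7]=[O:5]`, C7 carries a methylene group bearing the oxygen of an ester. In the oxazol-2-yl member, `[O:5]=[CH:7]c1ncco1`, C7 is bonded to a carbon of a five-membered ring, and that carbon lies between the ring oxygen and the ring nitrogen. The difluoromethyl member, `[O:5]=[CH:7]C(F)F`, has on C7 a saturated carbon with two fluorines and one hydrogen. The 1,3-dioxolan-2-yl member, `[O:5]=[CH:7]C1OCCO1`, has on C7 a saturated ring carbon with two oxygens and one hydrogen. Grouped as drawn, three members attach a saturated carbon to C7, while the oxazol-2-yl member attaches a ring carbon with a double bond to nitrogen. Counting the atoms other than carbon and hydrogen on the attached carbon gives one for the acetoxymethyl member and two for each of the others.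

From the structures alone one would expect the barrier to fall as the group on C7 pulls electron density out of the carbonyl. The forecaster reasoned that the furan with its methoxy group would be the electron-rich partner and that the carbonyl would be the electron-poor one. The forecaster expected that the difluoromethyl group would give the lowest barrier because its two fluorines would pull strongly with no conjugation to the carbonyl. The forecaster judged that the oxazol-2-yl group would come second because its ring carbon between oxygen and nitrogen would also pull strongly and because some conjugation would be lost on the way to the transition state. The two remaining groups were expected to act only through a saturated carbon. The forecaster argued that two oxygens on that carbon would pull harder than the single ester oxygen of the acetoxymethyl group. The forecaster expected that the 1,3-dioxolan-2-yl member would come third and that the acetoxymethyl member would have the highest barrier of the four.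

How high are the barriers? Energies are given in electronic energy at ωB97M-V/def2-TZVP//B3LYP-D3(BJ)/def2-SVP in the gas phase and a barrier is counted from the separated molecules, unless something else is named. Each member's transition state is the exo one; the endo paths are not compared here. For the four barriers in sequence, the blind forecast that the barriers would rise in the order the difluoromethyl member, the oxazol-2-yl member, the 1,3-dioxolan-2-yl member and the acetoxymethyl member does not hold: in rising order of the barrier in electronic energy above the separated molecules at ωB97M-V/def2-TZVP//B3LYP-D3(BJ)/def2-SVP in the gas phase: the difluoromethyl member, 7.9 kcal/mol; the 1,3-dioxolan-2-yl member, 11.0 kcal/mol; the oxazol-2-yl member, 12.2 kcal/mol; the acetoxymethyl member, 13.5 kcal/mol. The spread of the series comes to a range of 5.6 kcal/mol between the lowest and the highest value of the barrier in electronic energy above the separated molecules at ωB97M-V/def2-TZVP//B3LYP-D3(BJ)/def2-SVP in the gas phase in the series. Beside it stands a range of 6.5 kcal/mol between the lowest and the highest value of the barrier in electronic energy above the separated molecules at B3LYP-D3(BJ)/def2-SVP in the gas phase in the series.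

Now the overall reaction energies. In rising order of the reaction energy in electronic energy between the separate, relaxed molecules of the two sides at ωB97M-V/def2-TZVP//B3LYP-D3(BJ)/def2-SVP in the gas phase: the difluoromethyl member, -13.1 kcal/mol; the 1,3-dioxolan-2-yl member, -10.4 kcal/mol; the acetoxymethyl member, -7.9 kcal/mol, and the oxazol-2-yl member, -7.0 kcal/mol, about the same. Does the reaction energy go along with the barrier here? Among the four members, in every pair that differs in both, the lower barrier in electronic energy above the separated molecules at ωB97M-V/def2-TZVP//B3LYP-D3(BJ)/def2-SVP in the gas phase goes with the lower reaction energy between the separate, relaxed molecules of the two sides; in one further pair the barrier differs though the reaction energy does not.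

Attention now moves to the saddle point itself. Bond orders are Wiberg bond orders in the IAO basis and charges are IAO charges, at B3LYP-D3(BJ)/def2-SVP. In the calculation, the transition state is central in all four members.

How far has the new carbon-carbon bond come there? For the first pair of members, C4-C7 has covered 65% of the way to its product bond order at the transition state of the acetoxymethyl member, and C4-C7 has covered 65% of the way to its product bond order at the transition state of the oxazol-2-yl member. For the other pair, C4-C7 has covered 62% of the way to its product bond order at the transition state of the difluoromethyl member, and C4-C7 has covered 64% of the way to its product bond order at the transition state of the 1,3-dioxolan-2-yl member.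

The other new bond is C8-O5. In rising order of the share of its change in bond order that C8-O5 has made at the transition state: the difluoromethyl member, 24%, and the 1,3-dioxolan-2-yl member, 26%, and the acetoxymethyl member, 27%, about the same; the oxazol-2-yl member, 33%. Two of the members can stand for the relation between the new bonds: at the transition state of the oxazol-2-yl member, C8-O5 is less advanced than C4-C7, and C4-C7 is further along than C8-O5 at the transition state of the difluoromethyl member.

The atoms of the former carbonyl remain to be looked at, member by member. The optimised structures carry -0.57 e on O5 at the transition state of the acetoxymethyl member and -0.53 e on O5 at the transition state of the oxazol-2-yl member. Beside these stand -0.56 e on O5 at the transition state of the difluoromethyl member and -0.55 e on O5 at the transition state of the 1,3-dioxolan-2-yl member. At the carbon of that carbonyl, the calculation has 0.14 e on C7 at the transition state of the acetoxymethyl member and 0.11 e on C7 at the transition state of the oxazol-2-yl member. The remaining two members carry 0.12 e on C7 at the transition state of the difluoromethyl member and 0.13 e on C7 at the transition state of the 1,3-dioxolan-2-yl member.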